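`Fc1ccc(/[CH:6]=[S+:5]/[O-:7])cc1.C[C:3]#[C:1]Br`

Two bonds have to be made here, C6-C1 and O7-C3. C6-S5 drops to a single bond, and C1-C3 goes from a triple bond to a double bond. The ring that closes holds five atoms: C6, C1, C3, O7 and S5. Bromine stays on C1, and the methyl group stays on C3.

The starting pair is `[O-:7]/[S+:5]=[CH:6]/c1ccc(F)cc1` with `C[C:3]#[C:1]Br` in one reaction, and `CC(C)/[CH:6]=[S+:5]/[O-:7]` with the same bromoalkyne in the other. One thing changes between the two: the group on C6 is 4-fluorophenyl in the first and isopropyl in the second. That group sits directly on a reacting carbon, and C6 gains a new bond in this step.

As a chemist planning the pair, I have three things to ask. What does swapping the group do to the barrier? Does the swap change how far each new bond has come at the transition state? And does it change where the step ends?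

For the energies that answer this, barriers are counted from the separated molecules; unless something else is named they are given in electronic energy, in the gas phase, at ωB97M-V/def2-TZVP//B3LYP-D3(BJ)/def2-SVP. In the calculation, from the isopropyl member to the 4-fluorophenyl member the barrier in electronic energy above the separated molecules at ωB97M-V/def2-TZVP//B3LYP-D3(BJ)/def2-SVP in the gas phase goes down by 2.5 kcal/mol, from 20.1 kcal/mol to 17.6 kcal/mol.

Now the transition state of each member, where the reacting atoms form a ring of five atoms. Throughout, by bond order is meant the Wiberg bond order in the IAO basis, at B3LYP-D3(BJ)/def2-SVP. The group stands on C6, and the bond to ask about next is C6-C1. Then comes O7-C3, at the other end of the alkyne. How far has each come with each group, and how evenly do the two move? The two members are about the same in the mean share of their change in bond order that the two forming bonds have made, the share of its change in bond order that C6-C1 has made, the share of its change in bond order that O7-C3 has made and the synchronicity, all at the transition state. As for the place of the saddle point on the path, in the computed structures the transition state is early in both members.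

Then the end of the step, the closed ring with the group still on C6. The reaction energy in electronic energy between the separate, relaxed molecules of the two sides at ωB97M-V/def2-TZVP//B3LYP-D3(BJ)/def2-SVP in the gas phase for the isopropyl member, -59.8 kcal/mol, is lower than that for the 4-fluorophenyl member, -58.3 kcal/mol.

For the calculation that produced the geometries, the barrier in electronic energy above the separated molecules at B3LYP-D3(BJ)/def2-SVP in the gas phase for the 4-fluorophenyl member, 8.2 kcal/mol, is lower than that for the isopropyl member, 9.5 kcal/mol.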